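`C[Si](C)(C)C[C@:9]1(C)[CH:4]=[CH:2][O:1]1`

Let us start at the board with the groups. The ring carbon C9 carries a methyl group and a trimethylsilylmethyl group, and it is bonded to O1 and to C4. C4 and C2 each carry one hydrogen, and C2 is the other neighbour of O1. Those four atoms make a four-membered ring, with a double bond between C2 and C4. We write the step out: `C[Si](C)(C)C[C@:9]1(C)[CH:4]=[CH:2][O:1]1>>C[Si](C)(C)C/[C:9](C)=[CH:4]/[CH:2]=[O:1]`. As drawn, from left to right, this step is a four-electron ring opening of a 2H-oxete.

Reading across, we see that O1-C9 breaks, so the ring is gone on the right. O1-C2 rises to a double bond, C4-C9 rises to a double bond, and C2-C4 drops to a single bond. The silicon stays one carbon away from C9, and none of its bonds changes as drawn.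

Two questions now stand on the board. How high is the saddle point of this ring opening, and how far does that number differ from one level to the next? We have the saddle point and the minima on both sides optimised at B3LYP-D3(BJ)/def2-SVP, and every other level here is a single point on those geometries. What follows is electronic energy at B3LYP-D3(BJ)/def2-SVP in the gas phase wherever nothing else is named, with each barrier counted from the reactant at its lowest located minimum. On those geometries the calculation finds a barrier of 14.8 kcal/mol in electronic energy above the reactant at its lowest located minimum at B3LYP-D3(BJ)/def2-SVP in the gas phase.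

Our second entry is a barrier of 20.0 kcal/mol in electronic energy above the reactant at its lowest located minimum at M06-2X/6-311+G(d,p)//B3LYP-D3(BJ)/def2-SVP in the gas phase. The next entry on our board is a barrier of 16.9 kcal/mol in electronic energy above the reactant at its lowest located minimum at PBE0-D3(BJ)/def2-TZVP//B3LYP-D3(BJ)/def2-SVP in the gas phase. Last comes a barrier of 17.8 kcal/mol in electronic energy above the reactant at its lowest located minimum at ωB97X-D/6-311+G(d,p)//B3LYP-D3(BJ)/def2-SVP in the gas phase.

What about the two ends of the step? We begin with a reaction energy in electronic energy between the separate, relaxed molecules of the two sides at B3LYP-D3(BJ)/def2-SVP in the gas phase that comes to -29.7 kcal/mol. Beside it we write a reaction energy in electronic energy between the separate, relaxed molecules of the two sides at M06-2X/6-311+G(d,p)//B3LYP-D3(BJ)/def2-SVP in the gas phase that comes to -25.3 kcal/mol. Then comes a reaction energy in electronic energy between the separate, relaxed molecules of the two sides at PBE0-D3(BJ)/def2-TZVP//B3LYP-D3(BJ)/def2-SVP in the gas phase that comes to -26.2 kcal/mol. The last line is a reaction energy in electronic energy between the separate, relaxed molecules of the two sides at ωB97X-D/6-311+G(d,p)//B3LYP-D3(BJ)/def2-SVP in the gas phase that comes to -27.2 kcal/mol.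

How large is the gap between the barrier at the geometry's own level and each of the others? We keep the same order. Going from B3LYP-D3(BJ)/def2-SVP to M06-2X/6-311+G(d,p)//B3LYP-D3(BJ)/def2-SVP, in electronic energy in the gas phase, raises the barrier, counted from the reactant at its lowest located minimum, by 5.2 kcal/mol. Next, going from B3LYP-D3(BJ)/def2-SVP to PBE0-D3(BJ)/def2-TZVP//B3LYP-D3(BJ)/def2-SVP, in electronic energy in the gas phase, raises the barrier, counted from the reactant at its lowest located minimum, by 2.1 kcal/mol. And finally, going from B3LYP-D3(BJ)/def2-SVP to ωB97X-D/6-311+G(d,p)//B3LYP-D3(BJ)/def2-SVP, in electronic energy in the gas phase, raises the barrier, counted from the reactant at its lowest located minimum, by 3.1 kcal/mol.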